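`Cc1ccc([C@@H:9]2[CH2:5][C:7](=O)[CH2:3]2)cc1`

A para-tolyl group sits on C9 and a carbonyl oxygen on C7 in the reaction as drawn: `Cc1ccc([C@@H:9]2[CH2:5][C:7](=O)[CH2:3]2)cc1>>Cc1ccc([CH:9]=[CH2:3])cc1.O=[C:7]=[CH2:5]`. The step drawn here, read from left to right, is a [2+2] cycloreversion of a cyclobutanone to a ketene and an alkene. The reactant, `Cc1ccc([CH:9]2[CH2:5][C:7](=O)[CH2:3]2)cc1`, is built on a four-membered carbocycle, and a walk round that ring passes through C7, C5, C9 and C3 and returns to C7. C7 is the carbonyl carbon, bonded to the oxygen and to the two methylene carbons C5 and C3. C9 stands across the ring from C7 and bears one hydrogen and the aryl ring, on which the methyl group sits para to C9. C5 and C3 each carry two hydrogens, and each has C7 as one ring neighbour and C9 as the other. Beyond the ring bonds, then, the two methylene carbons bear hydrogen alone, while the two remaining ring atoms carry the oxygen and the aryl ring. Two ring bonds break, C5-C9 and C3-C7, and these two bonds share no atom. The carbonyl carbon stands at one end of C3-C7, and the aryl-bearing carbon stands at one end of C5-C9. Each of the other two ring bonds, C5-C7 and C9-C3, rises to a double bond. The ring opens into two molecules: the ketene `[CH2:5]=[C:7]=O`, in which C7 bears the oxygen and a double bond to C5, and the alkene `[CH2:3]=[CH:9]c1ccc(C)cc1`, in which C9 bears its hydrogen, the aryl ring and a double bond to the terminal methylene carbon C3. On geometries from B3LYP-D3(BJ)/def2-SVP throughout: electronic energies in the gas phase, with barriers from the reactant at its lowest located minimum. At B3LYP/def2-SVP this step's barrier is 39.7 kcal/mol, at B3LYP-D3(BJ)/def2-SVP 38.8 kcal/mol: a move by -0.9 kcal/mol. Among the 43 steps of its class computed alike the median move is -0.8 kcal/mol; between -1.3 kcal/mol and -0.3 kcal/mol lie eight of ten: this step lies inside that span. What to allow for on a next step of this class computed alike: 0.5 kcal/mol around the barrier at B3LYP/def2-SVP with the class's median added, as in eight of ten or more of these steps. For this step too the sum came within the allowance: 38.9 kcal/mol, 0.1 kcal/mol from its barrier at B3LYP-D3(BJ)/def2-SVP; with nothing added the two barriers lie 0.9 kcal/mol apart; this step is one of the 43 steps counted.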